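The bond changes of `Fc1ccc(C[CH:9]=[O+:2][BH3-:4])cc1>>Fc1ccc(C[CH2:9][O:2][BH2:4])cc1` are two: H4-C9 forms and B4-H4 breaks, as hydrogen H4 passes from boron B4 to carbon C9. The reactant is a Lewis adduct of borane and an aldehyde, held by a bond between the carbonyl oxygen O2 and B4. As drawn, it carries a formal positive charge on O2 and a formal negative charge on B4. Besides O2, B4 bears three hydrogens, of which H4 is one. C9 is the formyl carbon: it is double-bonded to O2 and bears one hydrogen of its own and a methylene group. That methylene group links C9 to a six-membered benzene ring, and a fluorine stands on the ring carbon para to that link. In the product, C9-O2 drops to a single bond, C9 carries the former H4 as its new hydrogen, B4 is a neutral three-coordinate boron with two hydrogens, and the formal charges are gone: the molecule is an alkoxyborane.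

The numbers of 44 reactions of our own computing, each, as drawn, a hydride shift from boron to carbon in the Lewis adduct of a borane and a carbonyl compound, stand together on a card (a summary in numbers, counted over reactions of one class) of this reaction's class; they all start from the adduct of an aldehyde whose formyl group stands on a CH2 group, and borane or dimethylborane, and have their barrier counted from that adduct, not from the free reactants. Energies are electronic energies at ωB97M-V/def2-TZVP//B3LYP-D3(BJ)/def2-SVP in the gas phase; a barrier counts from the minimum at the reactant end of the path. Eight of ten barriers of the card lie between 9.7 kcal/mol and 14.0 kcal/mol; the median is 12.6 kcal/mol. Estimating each member by the median of all the others gives a mean absolute error of 1.6 kcal/mol, and 73% of the members come out within two kcal/mol. Made without this reaction, the estimate is 12.5 kcal/mol. Calculated, this reaction's barrier is 13.7 kcal/mol. Against the card's middle eight tenths this barrier lies inside the span. At 1.2 kcal/mol too low, the estimate's miss is smaller than the card's mean error of 1.6 kcal/mol. At the saddle point, for H4-C9 eight of ten of the card's reactions have 1.92 Å to 2.12 Å, the card estimates 2.03 Å, and the calculation gives 2.11 Å; for B4-H4 eight of ten of the card's reactions have 1.24 Å to 1.26 Å, the card estimates 1.25 Å, and the calculation gives 1.24 Å.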